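`Fc1ccccc1[C:9]#[N+:5][S-:4].C1CC1[C:8]#[CH:1]`

Bonds to make and break: C9-C8 forms and S4-C1 forms, in the same step, and nothing on the list is cut outright. C9-N5 drops from a triple to a double bond, and C8-C1 drops from a triple to a double bond.

Now the molecules that carry these atoms. One is the nitrile sulfide `Fc1ccccc1[C:9]#[N+:5][S-:4]`, a three-atom chain running C9, N5, S4. C9 is triply bonded to N5, N5 carries a formal plus charge, and S4 carries a formal minus charge and has no other substituent. C9 holds a phenyl ring with a fluorine on the ring carbon next to the one bonded to C9.

The other molecule is the alkyne `C1CC1[C:8]#[CH:1]`. C8 carries a cyclopropyl group, and C1 is the open end of the triple bond, with one hydrogen on it.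

The product `Fc1ccccc1-c1nscc1C1CC1` is an isothiazole, a five-membered ring of three carbons, one nitrogen and one sulfur. Going round it in `Fc1ccccc1-[c:9]1[n:5][s:4][cH:1][c:8]1C1CC1`: S4, N5, C9, C8, C1, and back to S4. The nitrogen-sulfur link of the nitrile sulfide stays in place as a ring bond. The fluorophenyl group stays on C9, now a ring carbon between N5 and C8. The cyclopropyl group stays on C8, now a ring carbon between C9 and C1, so the two groups end up on neighbouring ring carbons. C1 keeps its hydrogen and sits between C8 and S4. N5 and S4 carry no substituent in the ring. The fluorine keeps its place on the phenyl ring, and the cyclopropyl group stays a three-membered ring as drawn.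

A card of this reaction's class is counted over 59 reactions that we have computed ourselves, each with a path that joins its two ends; each is, as drawn, a 1,3-dipolar cycloaddition of a nitrile sulfide to an alkyne; all of them are computed here along the path that bonds the substituted carbon of the alkyne to the carbon end of the dipole, and vary in the group on the nitrile sulfide's carbon and in the group on the triple bond; the same holds of this reaction, which is not one of them. A barrier counts from the separated molecules; all energies are electronic, at ωB97M-V/def2-TZVP//B3LYP-D3(BJ)/def2-SVP in the gas phase. Eight of ten barriers of the card lie between 5.0 kcal/mol and 13.3 kcal/mol; the median, 6.8 kcal/mol, is the estimate for this reaction. The card's test on itself: each member is left out in turn and given the median of the others; the mean absolute error is 3.2 kcal/mol, and 37% of the estimates lie within two kcal/mol. Calculated, this reaction's barrier is 11.4 kcal/mol. Against the card's middle eight tenths this barrier lies inside the span. The estimate is 4.6 kcal/mol too low; this miss is larger than the card's mean error, 3.2 kcal/mol. At the saddle point, for C9-C8 the card's middle eight tenths run from 2.31 Å to 2.45 Å; the median of all, 2.40 Å, is the estimate; the calculated length, 2.32 Å, lies 0.08 Å from it; for S4-C1 the card's middle eight tenths run from 2.55 Å to 2.75 Å; the median of all, 2.65 Å, is the estimate; the calculated length, 2.66 Å, lies 0.01 Å from it. S4-C1 is the longer of the two forming bonds in the card's estimate and in the calculation alike. As judged by how far its bonds have changed, the saddle point is early.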